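Start at the reactant end of the path, with the ring as it is drawn: `CC(=O)O[C:6]1=[CH:7][CH2:5][O:9][S@@:3](=O)[CH2:1]1`. Read it atom by atom. Six atoms make up the ring: C1, S3, O9, C5, C7 and C6. C1 is a methylene group between S3 and C6, and C5 is a methylene group between C7 and O9. S3 is bonded to O9 in the ring and carries a second oxygen outside it, through a sulfur-oxygen double bond. C6 carries the acetoxy group and is joined to C7 by the one carbon-carbon double bond in the ring. C7 has a single hydrogen on it.

The step as drawn runs `CC(=O)O[C:6]1=[CH:7][CH2:5][O:9][S@@:3](=O)[CH2:1]1>>CC(=O)O[C:6]([CH:7]=[CH2:5])=[CH2:1].O=[S:3]=[O:9]`. As drawn, from left to right, this step is a retro-hetero-Diels-Alder loss of sulfur dioxide from a sultine to a diene.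

Set the two sides against each other and the changes can be listed. Two ring bonds break, C1-S3 and C5-O9. S3 leaves with O9 and its other oxygen as sulfur dioxide, `O=[S:3]=[O:9]`. The four carbons C1, C6, C7 and C5 remain as a chain, `[CH2:5]=[CH:7][C:6](=[CH2:1])OC(C)=O`, with the acetoxy group still on C6. To make that chain, C1-C6 rises to a double bond, C7-C5 rises to a double bond, and C6-C7 drops to a single bond. O9-S3 rises to a double bond in the departing sulfur dioxide.

The drawing leaves open how the breaking of these two ring bonds is timed and what the step costs. Those are the things to put to the calculation. The level is B3LYP-D3(BJ)/def2-SVP in the gas phase and the energies are given in electronic energy, unless something else is named; a barrier is counted from the minimum at the reactant end of the path. This step's numbers are for its exo transition state, which lies above the endo one. By bond order is meant the Wiberg bond order in the IAO basis, by charge the IAO charge.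

Look at C1-S3 and C5-O9, the two ring bonds that have to go: at 3% of the stretch of the path in which the bonds change the electronic energy at B3LYP-D3(BJ)/def2-SVP in the gas phase is 2.9 kcal/mol above the minimum at the reactant end of the path, with C1-S3 at 2.02 Å (bond order 0.73), C5-O9 at 1.47 Å (0.90).

Where does the transition state lie? The transition state comes at 43% of the stretch of the path in which the bonds change. Judged by how far the bond changes have come at the transition state, 55% on average (under 40% early, over 60% late), the transition state is central; the per cent of the stretch says where it lies on the way, which is another measure.

How high does it stand? The climb comes out as a 17.8 kcal/mol barrier in electronic energy above the minimum at the reactant end of the path at B3LYP-D3(BJ)/def2-SVP in the gas phase. Beside it stands a 23.2 kcal/mol barrier in electronic energy above the minimum at the reactant end of the path at ωB97M-V/def2-TZVP//B3LYP-D3(BJ)/def2-SVP in the gas phase.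

Do C1-S3 and C5-O9 go one after the other, or do they go in the same motion? Along the path C5-O9 and C1-S3 change together. The path has a single stage.

Now turn to C1-S3 and C5-O9 again: at 99% of the stretch of the path in which the bonds change the electronic energy at B3LYP-D3(BJ)/def2-SVP in the gas phase is 8.2 kcal/mol above the minimum at the reactant end of the path, with C1-S3 at 2.73 Å (bond order 0.10), C5-O9 at 2.61 Å (0.05). The point at 99% of that stretch is not the path's end: its energy stands 4.5 kcal/mol above the minimum at the product end of the path. The calculation gives a reaction energy of 3.7 kcal/mol in electronic energy between the minima at the two ends of the path at B3LYP-D3(BJ)/def2-SVP in the gas phase.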